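Three features of the dipole can be read off `COC(=O)C[N+:2](=[CH2:6])[O-:7]`: the carbon end C6 is a methylene end with two hydrogens, the central nitrogen N2 has the formal positive charge, and O7 has the formal negative charge. N2 also carries a methylene group, and that methylene is bonded to the methyl ester group. In `N#C/[CH:5]=[CH:4]\C#N` the alkene carbons C5 and C4 each bear one hydrogen and one cyano group, and the two cyano groups are drawn cis across the double bond. The two molecules combine as `COC(=O)C[N+:2](=[CH2:6])[O-:7].N#C/[CH:5]=[CH:4]\C#N>>COC(=O)C[N:2]1[CH2:6][C@H:5](C#N)[C@H:4](C#N)[O:7]1`. Two bonds form, C6-C5 and O7-C4. C6-N2 drops to a single bond, and C5-C4 drops to a single bond. The product ring has five atoms, N2, C6, C5, C4 and O7 in that sequence, with O7 bonded to both N2 and C4. The methyl ester side chain stays on N2 outside the ring, and each cyano group stays on its own carbon.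

The same bonds form on both paths. The fork is one of name: one path is exo and the other endo, with the cyano group as the reference for both names. The exo path is drawn to end in `COC(=O)CN1C[C@H](C#N)[C@H](C#N)O1` and the endo path in `COC(=O)CN1C[C@@H](C#N)[C@@H](C#N)O1`. These are mirror images, and the hand drawn is arbitrary, as each path gives both enantiomers.

The forecaster reasoned that the group on N2 would be the main obstacle on the dipole. It argued that the endo approach would push the two cyano groups up against that group. The forecaster thought that this cost would outweigh a weak stabilising contact on the endo path. The forecaster expected that the exo path would have the lower barrier, and it put a figure on the gap between the two paths.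

Unless the sentence names something else, read every energy as electronic energy at ωB97M-V/def2-TZVP on geometries from B3LYP-D3(BJ)/def2-SVP in the gas phase and every barrier as measured from the separated molecules. On the order of the two barriers, the blind forecast that the exo path would have the lower barrier does not hold: the barrier in electronic energy above the separated molecules at ωB97M-V/def2-TZVP//B3LYP-D3(BJ)/def2-SVP in the gas phase on the endo path, 3.2 kcal/mol, is lower than that on the exo path, 4.7 kcal/mol. The blind forecast of 1.5 kcal/mol for the gap by which the exo path would lie below the other, both barriers taken in electronic energy above the separated molecules at ωB97M-V/def2-TZVP//B3LYP-D3(BJ)/def2-SVP in the gas phase, came out 3.0 kcal/mol too large.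

Set side by side, the endo path is favoured over the exo path, of the paths computed. For the gap between the two, the barrier in electronic energy above the separated molecules at ωB97M-V/def2-TZVP//B3LYP-D3(BJ)/def2-SVP in the gas phase of the endo path lies 1.5 kcal/mol below that of the exo path.

How do the two transition states compare in structure? Each path passes through a transition state with a ring of five reacting atoms. Bond orders are Wiberg bond orders in the IAO basis and charges are IAO charges, at B3LYP-D3(BJ)/def2-SVP. As for position on the path, the transition state is central in both paths. For the two new bonds and the atoms that they join, the two paths are about the same in the share of its change in bond order that C6-C5 has made, the share of its change in bond order that O7-C4 has made, the charge on C6, the charge on O7, the charge on C5 and the charge on C4, all at the transition state.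

The closed rings at the end of the two paths give a further comparison: the reaction energy in electronic energy between the separate, relaxed molecules of the two sides at ωB97M-V/def2-TZVP//B3LYP-D3(BJ)/def2-SVP in the gas phase on the exo path, -34.6 kcal/mol, and that on the endo path, -34.6 kcal/mol, are about the same. The same two saddle points also carry a second pair of barriers: the barrier in electronic energy above the separated molecules at B3LYP-D3(BJ)/def2-SVP in the gas phase on the exo path, -0.4 kcal/mol, is higher than that on the endo path, -1.9 kcal/mol.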